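`c1ccc([N-:1][N+:5]#[CH:3])cc1.CN(C)[C:8]#[N:6]`

The ring of atoms in which the bonds change has five members, N1, N5, C3, N6 and C8, and the reaction as drawn is `c1ccc([N-:1][N+:5]#[CH:3])cc1.CN(C)[C:8]#[N:6]>>CN(C)[c:8]1[n:1](-c2ccccc2)[n:5][cH:3][n:6]1`. As drawn, from left to right, this step is a 1,3-dipolar cycloaddition of a nitrile imine to a cyano group.

What are the two molecules on the left? One is `[CH:3]#[N+:5][N-:1]c1ccccc1`, a chain of three atoms, C3, N5 and N1, with a formal positive charge on N5 and a formal negative charge on N1. The other is `CN(C)[C:8]#[N:6]`, dimethylcyanamide, whose cyano group consists of C8 and N6.

What stands on the right? There is one molecule, `CN(C)c1ncnn1-c1ccccc1`, a triazole with a five-membered ring and no formal charge.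

Which bonds are new? Two bonds form. C3-N6 joins the carbon end of the chain to the nitrogen of the cyano group, and N1-C8 joins the nitrogen end of the chain to the cyano carbon.

What becomes of the triple bonds? On the left, C3-N5 and N6-C8 are drawn as triple bonds. On the right, both are bonds of the ring, and no pair of atoms comes apart.

What sits at the reacting atoms? N1 carries the phenyl ring, C8 the dimethylamino group and C3 a hydrogen, while N5 and N6 carry no substituent.

Throughout this class two molecules become one; both reaction energies are taken between the separate, relaxed molecules of the two sides, the reactant side's energy being taken off the product side's; energies, geometries and harmonic frequencies alike come from B3LYP-D3(BJ)/def2-SVP, gas phase. A correction of +5.9 kcal/mol leads from this step's reaction energy of -82.1 kcal/mol in electronic energy to -76.2 kcal/mol with zero-point energy. Every vibration keeps some energy even at absolute zero, its zero-point energy; where two molecules join, part of their translation and rotation turns into new vibrations, which add to the product side's zero-point energy. Over all 22,029 computed steps in which two molecules become one, whatever their class, none larger than 28 non-hydrogen atoms, the median of the corrections is +4.5 kcal/mol and four in five fall between +3.4 kcal/mol and +5.6 kcal/mol; where no class is known, add 4.5 kcal/mol to the electronic reaction energy and keep a margin of 1.1 kcal/mol. That margin comes from the classes counted, most of them cycloadditions, and holds less often outside them. +5.4 kcal/mol is the median correction of 63 counted steps of this one class; four in five of them lie from +5.0 kcal/mol to +6.5 kcal/mol; this step lies inside that range. With the class known, add 5.4 kcal/mol to a further step's electronic reaction energy to get the one with zero-point energy, with a margin of 1.1 kcal/mol, as far as that range reaches from the median; it is the correction's spread that the margin measures: how accurate the reaction energy is at this level is another matter. Here the rule by the count of molecules yields -77.6 kcal/mol and the calculation -76.2 kcal/mol: a gap of 1.4 kcal/mol, outside that rule's margin of 1.1 kcal/mol. The class's rule yields -82.1 kcal/mol plus 5.4 kcal/mol, that is -76.7 kcal/mol, and leaves 0.5 kcal/mol to the computed -76.2 kcal/mol: inside the class's margin of 1.1 kcal/mol; here the class's rule comes nearer.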